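`C[C:4](=[CH2:8])/[CH:9]=[CH:3]/Cl.O=C[CH:5]=[CH2:7]`

Start with the ring of atoms in which the bonds change: C8, C4, C9, C3, C5 and C7, the six reacting atoms that form a ring at the saddle point. You can read all of it off the drawn structures. The diene is `C[C:4](=[CH2:8])/[CH:9]=[CH:3]/Cl`, with a methyl group on C4 and chlorine on C3. Its partner is `O=C[CH:5]=[CH2:7]`, where C5 bears the aldehyde group and C7 is a methylene end.

What has to happen? C8-C7 forms, and C3-C5 forms. C8-C4 drops to a single bond, C9-C3 drops to a single bond, and C7-C5 drops to a single bond. C4-C9 rises to a double bond. What comes out is `C[C:4]1=[CH:9][C@H:3](Cl)[C@@H:5](C=O)[CH2:7][CH2:8]1`. The calculation describes the transition state as exo, with the diene s-cis, and its geometry was found at B3LYP-D3(BJ)/def2-SVP in the gas phase. Every other level you will meet below is a single point on those optimised geometries.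

Now the open questions. How high is the barrier at the geometry's own level? What do the two other levels make of that saddle point? By how much does each differ?

Before any energy, you need a convention: unless something else is named, an energy here is an electronic energy at B3LYP-D3(BJ)/def2-SVP in the gas phase, and a barrier is counted from the separated molecules.

Take the barriers one level after another, and you find that on the geometries optimised at B3LYP-D3(BJ)/def2-SVP, the saddle point's and those of the minima on both sides, the barrier in electronic energy above the separated molecules in the gas phase comes to 9.4 kcal/mol at B3LYP-D3(BJ)/def2-SVP, 18.2 kcal/mol at B3LYP/6-31G(d) and 16.3 kcal/mol at M06-2X/def2-TZVP.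

And the reaction energies? The geometry's own level yields a reaction energy in electronic energy between the separate, relaxed molecules of the two sides at B3LYP-D3(BJ)/def2-SVP in the gas phase that comes to -46.8 kcal/mol. Next stands a reaction energy in electronic energy between the separate, relaxed molecules of the two sides at B3LYP/6-31G(d)//B3LYP-D3(BJ)/def2-SVP in the gas phase that comes to -38.0 kcal/mol. The third level returns a reaction energy in electronic energy between the separate, relaxed molecules of the two sides at M06-2X/def2-TZVP//B3LYP-D3(BJ)/def2-SVP in the gas phase that comes to -44.6 kcal/mol.

Now the shifts in the barrier, in that order of levels. Set against B3LYP-D3(BJ)/def2-SVP, B3LYP/6-31G(d)//B3LYP-D3(BJ)/def2-SVP raises the barrier, counted from the separated molecules, by 8.9 kcal/mol, both in electronic energy in the gas phase. Set against B3LYP-D3(BJ)/def2-SVP, M06-2X/def2-TZVP//B3LYP-D3(BJ)/def2-SVP raises the barrier, counted from the separated molecules, by 7.0 kcal/mol, both in electronic energy in the gas phase.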